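`N#C[C:5]1(C#N)[CH2:4][N:6]1c1ccc(-c2ccc(F)cc2)cc1`

Let us start with what is drawn. We have a three-membered ring of C5, C4 and N6. C5 carries two cyano groups, C4 is a methylene, and N6 carries an aryl group: a benzene ring joined to a second benzene ring, and that second ring bears a fluorine. We write the whole step on the board: `N#C[C:5]1(C#N)[CH2:4][N:6]1c1ccc(-c2ccc(F)cc2)cc1>>N#C[C-:5](C#N)[N+:6](c1ccc(-c2ccc(F)cc2)cc1)=[CH2:4]`. As drawn, from left to right, this step is a ring opening of an aziridine to an azomethine ylide.

Reading the two sides, we see that C5-C4 breaks and N6-C4 rises to a double bond. C5 stays bonded to N6, and the right-hand side carries a formal positive charge on N6 and a formal negative charge on C5.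

We take the saddle point and the minima on both sides as optimised at B3LYP-D3(BJ)/def2-SVP. Every other level on our board is a single point on those structures. Three questions stand open. How high is the barrier at the geometry's own level? What energy separates the two sides? And how far do these numbers differ from level to level?

What follows is electronic energy at B3LYP-D3(BJ)/def2-SVP in the gas phase wherever nothing else is named, with each barrier counted from the reactant at its lowest located minimum. Our first entry is a barrier in electronic energy above the reactant at its lowest located minimum at B3LYP-D3(BJ)/def2-SVP in the gas phase that comes to 24.3 kcal/mol. Beside it we write a -1.6 kcal/mol reaction energy in electronic energy between the separate, relaxed molecules of the two sides at B3LYP-D3(BJ)/def2-SVP in the gas phase.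

Now we keep the basis set and change the functional. This single point gives a barrier in electronic energy above the reactant at its lowest located minimum at PBE0-D3(BJ)/def2-SVP//B3LYP-D3(BJ)/def2-SVP in the gas phase that comes to 27.9 kcal/mol. For the two sides of the step we note a 3.3 kcal/mol reaction energy in electronic energy between the separate, relaxed molecules of the two sides at PBE0-D3(BJ)/def2-SVP//B3LYP-D3(BJ)/def2-SVP in the gas phase. Set against our first entry, going from B3LYP-D3(BJ)/def2-SVP to PBE0-D3(BJ)/def2-SVP//B3LYP-D3(BJ)/def2-SVP, in electronic energy in the gas phase, raises the barrier, counted from the reactant at its lowest located minimum, by 3.6 kcal/mol.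

Next we stay with that functional and change the basis set. On the board now stands a barrier in electronic energy above the reactant at its lowest located minimum at PBE0-D3(BJ)/def2-TZVP//B3LYP-D3(BJ)/def2-SVP in the gas phase that comes to 28.7 kcal/mol. The two sides now stand at a 2.8 kcal/mol reaction energy in electronic energy between the separate, relaxed molecules of the two sides at PBE0-D3(BJ)/def2-TZVP//B3LYP-D3(BJ)/def2-SVP in the gas phase. As for the shift, going from B3LYP-D3(BJ)/def2-SVP to PBE0-D3(BJ)/def2-TZVP//B3LYP-D3(BJ)/def2-SVP, in electronic energy in the gas phase, raises the barrier, counted from the reactant at its lowest located minimum, by 4.4 kcal/mol.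

Then we hold that basis set and bring in another functional. Here we find a barrier in electronic energy above the reactant at its lowest located minimum at ωB97X-D/def2-TZVP//B3LYP-D3(BJ)/def2-SVP in the gas phase that comes to 30.8 kcal/mol. Alongside it goes a 4.7 kcal/mol reaction energy in electronic energy between the separate, relaxed molecules of the two sides at ωB97X-D/def2-TZVP//B3LYP-D3(BJ)/def2-SVP in the gas phase. On the same reckoning, going from B3LYP-D3(BJ)/def2-SVP to ωB97X-D/def2-TZVP//B3LYP-D3(BJ)/def2-SVP, in electronic energy in the gas phase, raises the barrier, counted from the reactant at its lowest located minimum, by 6.4 kcal/mol.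

The final level on our board changes both the functional and the basis set. Its entry is a barrier in electronic energy above the reactant at its lowest located minimum at M06-2X/6-31G(d)//B3LYP-D3(BJ)/def2-SVP in the gas phase that comes to 33.1 kcal/mol. Its companion is a 7.7 kcal/mol reaction energy in electronic energy between the separate, relaxed molecules of the two sides at M06-2X/6-31G(d)//B3LYP-D3(BJ)/def2-SVP in the gas phase. We close the column with the shift: going from B3LYP-D3(BJ)/def2-SVP to M06-2X/6-31G(d)//B3LYP-D3(BJ)/def2-SVP, in electronic energy in the gas phase, raises the barrier, counted from the reactant at its lowest located minimum, by 8.7 kcal/mol.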